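`COC[CH2:9][C:2](=O)[N:4]=[N+:1]=[N-:3]`

The carbonyl carbon C2 of the acyl azide in `COC[CH2:9][C:2](=O)[N:4]=[N+:1]=[N-:3]>>COC[CH2:9][N:4]=[C:2]=O.[N:1]#[N:3]` carries a doubly bonded oxygen, the methylene carbon C9 and the azide nitrogen N4. The step drawn here, read from left to right, is a Curtius rearrangement. C9 bears two hydrogens and a second methylene group, and this second methylene group carries the methoxy group, whose oxygen is separated from C9 by one carbon. The azide chain runs from N4 through N1 to N3. N4 is joined to C2 by a single bond and to N1 by a double bond; N1 carries a formal positive charge; N3, doubly bonded to N1, carries a formal negative charge. The carbonyl oxygen has no label and keeps its double bond to C2 on both sides of the arrow, and the methoxy end of the chain is likewise unchanged. Between the two sides, one bond forms and two break. C9-C2 breaks, which detaches the chain from the carbonyl carbon, and N4-N1 breaks, which parts N1 and N3 from N4. The bond that forms, C9-N4, joins the methylene carbon to the azide nitrogen that stands next to C2 in the reactant, and N4 stays attached to C2. In the isocyanate `COC[CH2:9][N:4]=[C:2]=O`, C2-N4 rises to a double bond: N4 now bears C9 and C2, and C2 bears N4 and the oxygen, with two double bonds on one carbon. In the second product, molecular nitrogen `[N:1]#[N:3]`, N1-N3 rises to a triple bond, and both formal charges of the azide chain are gone. Counted from the reactant at its lowest located minimum: electronic energies, gas phase, geometries from B3LYP-D3(BJ)/def2-SVP throughout. The barrier of this step: 37.6 kcal/mol at B3LYP/def2-SVP; 36.7 kcal/mol at B3LYP-D3(BJ)/def2-SVP; the move, -0.9 kcal/mol. In its class, 203 steps computed alike, the same change comes to +0.3 kcal/mol in the median and to between -0.2 kcal/mol and +0.6 kcal/mol in eight of ten: this step lies under the lower end of that span. A small median move, +0.3 kcal/mol: on a next step of this class computed alike allow for 0.5 kcal/mol around the barrier at B3LYP/def2-SVP with the median added: so near the sum came to the barrier at B3LYP-D3(BJ)/def2-SVP in eight of ten or more of these steps. This step's own sum, 37.9 kcal/mol, misses its barrier at B3LYP-D3(BJ)/def2-SVP by 1.2 kcal/mol: more than the allowance. With the geometries unchanged, a better level, ωB97M-V/def2-TZVP, gives this step a barrier of 28.9 kcal/mol.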